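`C[N@@H+:1](CC#N)[BH3-:7].C/[CH:6]=[N:2]/C`

Notes to self, amine borane plus imine. N1 carries a methyl group, a cyanomethyl group, the hydrogen H1 and the boron B7, with a formal plus on N1 and a formal minus on B7. B7 holds three hydrogens, and H7 is one of them. On the other side, C6 has a methyl group and N2 has a methyl group, with a double bond between C6 and N2.

The step as drawn: `C[N@@H+:1](CC#N)[BH3-:7].C/[CH:6]=[N:2]/C>>C[N:1](CC#N)[BH2:7].C[CH2:6][NH:2]C`

As drawn, from left to right, this step is a transfer of two hydrogens from an amine borane to an imine.

Reading the drawing, H1-N2 and H7-C6 form, while H1-N1 and B7-H7 break. C6-N2 drops to a single bond.

What should set the height? The forecaster pictured one cyclic arrangement carrying both hydrogens across at once. The forecaster reasoned that the cyano group would make H1 more acidic and ease the proton's move. It reasoned that B7 would give up its hydride slightly less readily. The methyl groups on C6 and N2 were expected to make the imine a weaker hydride acceptor and raise the barrier.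

For the whole step, the forecaster expected a clearly downhill change. It reasoned that the new H1-N2 and H7-C6 bonds would outweigh the loss of B7-H7 and H1-N1. It argued that the formal charges would vanish and the boron-nitrogen bond would gain partial double-bond character.

Now the height itself. Unless something else is named, an energy here is an electronic energy at ωB97M-V/def2-TZVP on geometries from B3LYP-D3(BJ)/def2-SVP in the gas phase and a barrier is counted from the separated molecules. The calculation has a barrier of 13.9 kcal/mol at ωB97M-V/def2-TZVP//B3LYP-D3(BJ)/def2-SVP in the gas phase, in electronic energy, above the separated molecules. The blind forecast of 23.0 kcal/mol for the barrier in electronic energy above the separated molecules at ωB97M-V/def2-TZVP//B3LYP-D3(BJ)/def2-SVP in the gas phase was 9.1 kcal/mol too high.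

Next, the kind of energy. With zero-point energy in, the count stands at a barrier of 12.0 kcal/mol at ωB97M-V/def2-TZVP//B3LYP-D3(BJ)/def2-SVP in the gas phase, in electronic energy with zero-point energy, above the separated molecules. Enthalpy brings a barrier of 11.5 kcal/mol at ωB97M-V/def2-TZVP//B3LYP-D3(BJ)/def2-SVP in the gas phase, in enthalpy, above the separated molecules.

The quantity that enters the rate of the step is the difference between the saddle point and the starting state with thermal and entropy terms included.

Here that quantity comes to a barrier of 24.4 kcal/mol at ωB97M-V/def2-TZVP//B3LYP-D3(BJ)/def2-SVP in the gas phase, in free energy (harmonic, 1 atm), above the separated molecules. The low-mode treatment gives a barrier of 24.9 kcal/mol at ωB97M-V/def2-TZVP//B3LYP-D3(BJ)/def2-SVP in the gas phase, in free energy (low modes after Grimme, 1 atm), above the separated molecules. Changing the standard state leaves a barrier of 22.5 kcal/mol at ωB97M-V/def2-TZVP//B3LYP-D3(BJ)/def2-SVP in the gas phase, in free energy (harmonic, 1 M), above the separated molecules, and with the low-mode treatment as well, a barrier of 23.0 kcal/mol at ωB97M-V/def2-TZVP//B3LYP-D3(BJ)/def2-SVP in the gas phase, in free energy (low modes after Grimme, 1 M), above the separated molecules.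

The other starting point is the complex of the two partners. Counted from there, the calculation shows a barrier of 27.3 kcal/mol at ωB97M-V/def2-TZVP//B3LYP-D3(BJ)/def2-SVP in the gas phase, in electronic energy, above the complex of the two partners. The same start yields a barrier of 26.0 kcal/mol at ωB97M-V/def2-TZVP//B3LYP-D3(BJ)/def2-SVP in the gas phase, in free energy (harmonic, 1 atm), above the complex of the two partners.

How far apart do the two zeros lie? Counted from the complex of the two partners the barrier in electronic energy at B3LYP-D3(BJ)/def2-SVP in the gas phase is 17.8 kcal/mol higher than counted from the separated molecules. The depth of the complex is no sharp number here: in a double-zeta basis close partners borrow each other's basis functions, and that lowers both the complex and the transition state by a few kcal/mol against the separated molecules.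

Where does the step lead? The path ends with a reaction energy of -16.2 kcal/mol at ωB97M-V/def2-TZVP//B3LYP-D3(BJ)/def2-SVP in the gas phase, in electronic energy, between the minima at the two ends of the path. The geometry level has a reaction energy of -14.5 kcal/mol at B3LYP-D3(BJ)/def2-SVP in the gas phase, in electronic energy, between the minima at the two ends of the path. The separated molecules show a reaction energy of -24.8 kcal/mol at ωB97M-V/def2-TZVP//B3LYP-D3(BJ)/def2-SVP in the gas phase, in electronic energy, between the separate, relaxed molecules of the two sides. The blind forecast of -13.0 kcal/mol for the reaction energy in electronic energy between the separate, relaxed molecules of the two sides at ωB97M-V/def2-TZVP//B3LYP-D3(BJ)/def2-SVP in the gas phase was 11.8 kcal/mol too high.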